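`CC(C)(C)[CH:3]=[N+:9]=[N-:2].N#CC[C:8]#[CH:5]>>CC(C)(C)[C@@H:3]1[N:9]=[N:2][C:8](CC#N)=[CH:5]1`

`c1ccc([CH:3]=[N+:9]=[N-:2])cc1.N#CC[C:8]#[CH:5]>>N#CC[C:8]1=[CH:5][C@H:3](c2ccccc2)[N:9]=[N:2]1`

The two reactions drawn here belong to one class: read from left to right, each is a 1,3-dipolar cycloaddition of a diazo compound to an alkyne.

The single change between the two structures is the group on C3: a tert-butyl group in the tert-butyl member, a phenyl group in the phenyl member. In each member C3 also carries one hydrogen and is the carbon end of a diazo unit, the chain C3, N9, N2, with the formal positive charge on N9 and the formal negative charge on N2. The partner in both reactions is one alkyne: its terminal carbon C5 carries a hydrogen, and its inner carbon C8 carries a cyanomethyl group. In both members two bonds form, C3-C5 and N2-C8, and no bond breaks. C3-N9 drops to a single bond, and C5-C8 drops to a double bond. The changed group stands directly on C3, an atom that gains a bond. The products are ring compounds: C3, N9, N2, C8 and C5 make up a five-membered ring with a double bond between N9 and N2 and another between C5 and C8. In that ring C3 is the saturated carbon, bearing its hydrogen and the tert-butyl or phenyl group, and C8 bears the cyanomethyl group.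

The zero of both barriers is the separated molecules; no lower barrier is named where the two lie within 1.0 kcal/mol; each structure is the one optimised in the gas phase, with the solvent model added by a single-point calculation; all barriers here are electronic energies from one level, B3LYP-D3(BJ)/def2-SVP.

The tert-butyl member comes to a barrier of 7.7 kcal/mol in the gas phase, the phenyl member to one of 10.8 kcal/mol: the two lie 3.1 kcal/mol apart, and the tert-butyl member has the lower barrier.

In a conductor-like polarizable continuum model of toluene the barrier is 8.6 kcal/mol for the tert-butyl member and 11.7 kcal/mol for the phenyl member, a gap of 3.1 kcal/mol with the tert-butyl member as the lower.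

From the gas phase to the conductor-like model of toluene the tert-butyl member's barrier moves by +0.9 kcal/mol and the phenyl member's by +0.9 kcal/mol; the gap, the phenyl member's barrier less the tert-butyl member's, stays at +3.1 kcal/mol: unchanged to the tenth.

With 326 pairs of 312 reactions of this class counted, by size, the median move is 0.9 kcal/mol for a barrier and 0.3 kcal/mol for a gap, and eight gaps of ten move by 0.7 kcal/mol or less; where the gap is called in the gas phase, in 225 pairs, the order holds in the conductor-like model of toluene in 211, turns in none and is too close to call in 14; the count takes in this pair too.

As for a further pair of this class, take the gap in the gas phase as the estimate of the gap in the conductor-like model of toluene, usually to within 0.7 kcal/mol; a single barrier is another matter: its median move, 0.9 kcal/mol, is at least twice the gap's, 0.3 kcal/mol; what is counted is what the change of medium does to a pair's gap, not the error of the continuum model.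

Worked on this pair: a move of 0.0 kcal/mol, within the allowance of 0.7 kcal/mol; and the order stands: the lower barrier is the tert-butyl member's in the gas phase and in the conductor-like model of toluene.

How often such an estimate holds was counted on some computed cases of the class; for further cases it may hold less often.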